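`C[C:7](Cl)=[C:4]=O.CCC(C)=[C:2]=[O:1]`

Start with what sits on the reacting atoms. C7 carries a methyl group and a chlorine and is double-bonded to C4, the central carbon of its ketene. C2 is the central carbon of the other ketene, bonded to O1 on one side and on the other to a carbon bearing a methyl and an ethyl group. The reaction as drawn is `C[C:7](Cl)=[C:4]=O.CCC(C)=[C:2]=[O:1]>>CC/C(C)=[C:2]1\[C@:7](C)(Cl)[C:4](=O)[O:1]1`. As drawn, from left to right, this step is a [2+2] cycloaddition of two ketenes to a 4-alkylidene beta-lactone (the diketene type). Two new bonds form in this step, C7-C2 and C4-O1. The product has a four-membered ring.

The forecaster pictured C7-C2 forming first and O1 then closing on C4. It reasoned that the chlorine on C7 would make that carbon a weaker attacker. The forecaster argued that the methyl and ethyl groups would push electron density toward C2. The forecaster concluded that both effects would raise the barrier over an unsubstituted case. For the overall energy, the forecaster reasoned that trading two cumulated systems for new single bonds, a carbonyl and an alkene should pay well. It expected the four-membered ring and the quaternary carbon at C7 to give some of that back. The step should still run clearly downhill.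

For the energies, what follows is electronic energy at ωB97M-V/def2-TZVP on geometries from B3LYP-D3(BJ)/def2-SVP in the gas phase wherever nothing else is named, with each barrier counted from the separated molecules. The calculation finds a barrier of 20.9 kcal/mol in electronic energy above the separated molecules at ωB97M-V/def2-TZVP//B3LYP-D3(BJ)/def2-SVP in the gas phase. On the height of the climb, the blind forecast of 30.0 kcal/mol for the barrier in electronic energy above the separated molecules at ωB97M-V/def2-TZVP//B3LYP-D3(BJ)/def2-SVP in the gas phase came out 9.1 kcal/mol too high.

The count can start elsewhere. That second zero gives a barrier of 25.6 kcal/mol in electronic energy above the complex of the two partners at ωB97M-V/def2-TZVP//B3LYP-D3(BJ)/def2-SVP in the gas phase. The two zeros can be compared at the level of the geometries too. Counted from the complex of the two partners the barrier in electronic energy at B3LYP-D3(BJ)/def2-SVP in the gas phase is 7.0 kcal/mol higher than counted from the separated molecules. Keep basis-set superposition in mind: with a double-zeta basis, partners that sit close use each other's basis functions, so the complex and the saddle point both come out a few kcal/mol too low relative to the separated molecules.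

Next, the same geometries go to other levels. On the geometries optimised at B3LYP-D3(BJ)/def2-SVP, the saddle point's and those of the minima on both sides, the barrier in electronic energy above the separated molecules in the gas phase comes to 17.5 kcal/mol at B3LYP-D3(BJ)/def2-SVP, 17.0 kcal/mol at B3LYP-D3(BJ)/6-31G(d), 20.0 kcal/mol at M06-2X/6-31G(d) and 20.9 kcal/mol at ωB97M-V/def2-TZVP. In electronic energy in the gas phase, the change from B3LYP-D3(BJ)/def2-SVP to B3LYP-D3(BJ)/6-31G(d)//B3LYP-D3(BJ)/def2-SVP moves the barrier, counted from the separated molecules, by 0.5 kcal/mol, which counts as about the same. In electronic energy in the gas phase, the change from B3LYP-D3(BJ)/def2-SVP to M06-2X/6-31G(d)//B3LYP-D3(BJ)/def2-SVP raises the barrier, counted from the separated molecules, by 2.5 kcal/mol.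

Solvent comes last. Going from the gas phase to a conductor-like polarizable continuum model of acetonitrile at B3LYP-D3(BJ)/def2-SVP, in electronic energy, moves the barrier, counted from the separated molecules, by 0.0 kcal/mol, which counts as about the same, and going from the gas phase to the SMD (solvation model based on density) continuum model of acetonitrile at B3LYP-D3(BJ)/def2-SVP, in electronic energy, moves the barrier, counted from the separated molecules, by 0.3 kcal/mol, which counts as about the same. Going from the gas phase to a conductor-like polarizable continuum model of toluene at B3LYP-D3(BJ)/def2-SVP, in electronic energy, moves the barrier, counted from the separated molecules, by 0.0 kcal/mol, which counts as about the same, and going from the gas phase to the SMD (solvation model based on density) continuum model of toluene at B3LYP-D3(BJ)/def2-SVP, in electronic energy, moves the barrier, counted from the separated molecules, by 0.8 kcal/mol, which counts as about the same.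

Where does the step lead? The calculation gives a reaction energy of -39.3 kcal/mol in electronic energy between the separate, relaxed molecules of the two sides at ωB97M-V/def2-TZVP//B3LYP-D3(BJ)/def2-SVP in the gas phase. The blind forecast of -18.0 kcal/mol for the reaction energy in electronic energy between the separate, relaxed molecules of the two sides at ωB97M-V/def2-TZVP//B3LYP-D3(BJ)/def2-SVP in the gas phase came out 21.3 kcal/mol too high. The path shows a reaction energy of -34.6 kcal/mol in electronic energy between the minima at the two ends of the path at ωB97M-V/def2-TZVP//B3LYP-D3(BJ)/def2-SVP in the gas phase. The geometry's own level gives a reaction energy of -32.1 kcal/mol in electronic energy between the minima at the two ends of the path at B3LYP-D3(BJ)/def2-SVP in the gas phase.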